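Let us take one step apart on the board, and here it is as drawn: `CC(C)/[CH:9]=[S+:3]/[O-:2].C/[CH:8]=[CH:7]\c1ccoc1>>CC(C)[C@@H:9]1[S:3][O:2][C@@H:8](C)[C@H:7]1c1ccoc1`

Which bonds have to be made? C9-C7 and O2-C8, and those two are all the new bonds. Which have to be broken? None outright: C9-S3 drops to a single bond, and C7-C8 drops to a single bond. S3-O2 is drawn as a single line on both sides of the arrow.

Now look at what each partner brings. On one side you have `CC(C)/[CH:9]=[S+:3]/[O-:2]`. C9 carries the isopropyl group and one hydrogen and is double-bonded to S3, and S3 carries O2. S3 bears a formal plus charge and O2 a formal minus charge. So you have a chain of three atoms with C9 and O2 at its ends and S3 in the middle. As drawn, the isopropyl group and O2 stand on opposite sides of C9-S3.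

The other partner is `C/[CH:8]=[CH:7]\c1ccoc1`. C7 carries the furan ring, C8 carries the methyl group, and these two groups stand on the same side of the double bond between C7 and C8.

Which end meets which? Read the product, `CC(C)[C@@H:9]1[S:3][O:2][C@@H:8](C)[C@H:7]1c1ccoc1`. C9 is joined to C7, the carbon with the furan ring, and O2 is joined to C8, the carbon with the methyl group. The new ring runs C9, S3, O2, C8, C7 and back to C9. S3 and O2 carry no formal charge there, and C9, C8 and C7 are all stereocentres. The furan ring comes through as drawn on the left.

What do the arrows look like? Three of them do it: a lone pair of O2 goes into O2-C8, the pi pair of C7-C8 goes into C9-C7, and the pi pair of C9-S3 ends on S3 as a lone pair. At the saddle point the reacting atoms form a ring of five atoms, and its shape is exo.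

How high is that saddle point?

No structure was relaxed in a solvent: each number there rests on single points at the gas-phase geometries and is set against the gas phase; energies are electronic, at B3LYP-D3(BJ)/def2-SVP, the barrier counted from the complex of the two partners; 0.5 kcal/mol or less counts as about the same. For the step from the two partners to the ring product, the calculation arrives at a barrier of 18.7 kcal/mol in the gas phase. For acetonitrile, the conductor-like model raises the barrier by 0.5 kcal/mol; SMD raises it by 0.3 kcal/mol: both count as about the same as in the gas phase. For toluene, the conductor-like model raises the barrier by 0.2 kcal/mol; SMD raises it by 0.1 kcal/mol: both count as about the same as in the gas phase. Between the two solvents in the conductor-like model the barrier differs by 0.3 kcal/mol, which counts as about the same. The charges are IAO charges. The labelled atoms, as drawn, are C9, S3, O2, C7 and C8, the atoms of the new ring: C9-C7 and O2-C8 form there, and C9-S3 and C7-C8 drop to single bonds. The labelled atoms bear 0.53 e less charge, whatever its sign, at the transition state than at the reactant end of the path. Take 100 steps computed alike whose labelled atoms bear over 0.10 e less charge, signs aside, at the transition state: acetonitrile in the conductor-like model lowers the barrier in 31 of them, leaves it about the same in 35 and raises it in 34; this step is among the 35 with about the same barrier; in SMD acetonitrile leaves this step's barrier about the same.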